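A: Start with the groups on the reacting atoms in `C[C:3](=[NH:5])[O:9][CH2:6]/[CH:2]=[CH:4]/c1ccc(Cl)cc1>>C[C:3]([NH:5][C@@H:4](c1ccc(Cl)cc1)[CH:2]=[CH2:6])=[O:9]`. On the left, C3 carries a methyl group, is doubly bonded to N5 and singly bonded to O9. O9 leads to C6, a methylene end, and C6 is joined to C2. C4 is doubly bonded to C2 and carries the chlorophenyl ring.

B: And on the right?

A: C3 still carries its methyl group and is now bonded to both N5 and O9. C4 carries the chlorophenyl ring, N5 and C2, and it is a stereocentre as drawn. C2 and C6 make up a terminal alkene.

B: So which bonds change?

A: N5-C4 forms and O9-C6 breaks. C3-O9 rises to a double bond, and N5-C3 drops to a single bond. C6-C2 rises to a double bond, and C2-C4 drops to a single bond.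

The step drawn here, read from left to right, is a [3,3]-sigmatropic rearrangement of an allylic imidate to an amide (the Overman type).

B: What does the saddle point look like?

A: The reacting atoms form a ring of six atoms there, a chair. The saddle point and the minima on both sides were optimised at B3LYP-D3(BJ)/def2-SVP. Three further levels are single points on those structures: M06-2X/6-311+G(d,p), M06-2X/def2-TZVP and ωB97M-V/def2-TZVP.

B: How high is the barrier, then, and how far does the number differ from level to level? What does the reaction energy come to?

A: Here the level is B3LYP-D3(BJ)/def2-SVP in the gas phase, energies are told in electronic energy and a barrier is measured from the reactant at its lowest located minimum, save where something else is named.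

B: Take the shifts before the barriers, one at a time.

A: In the calculation, going from B3LYP-D3(BJ)/def2-SVP to M06-2X/6-311+G(d,p)//B3LYP-D3(BJ)/def2-SVP, in electronic energy in the gas phase, raises the barrier, counted from the reactant at its lowest located minimum, by 6.1 kcal/mol.

B: And with the other basis set?

A: By the computed energies, going from B3LYP-D3(BJ)/def2-SVP to M06-2X/def2-TZVP//B3LYP-D3(BJ)/def2-SVP, in electronic energy in the gas phase, raises the barrier, counted from the reactant at its lowest located minimum, by 7.0 kcal/mol.

B: What about the remaining functional?

A: For this saddle point, going from B3LYP-D3(BJ)/def2-SVP to ωB97M-V/def2-TZVP//B3LYP-D3(BJ)/def2-SVP, in electronic energy in the gas phase, raises the barrier, counted from the reactant at its lowest located minimum, by 4.4 kcal/mol.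

B: Now the barriers themselves, in that order.

A: In the calculation, level after level on the same structures (the saddle point and the minima on both sides, from B3LYP-D3(BJ)/def2-SVP), the barrier in electronic energy above the reactant at its lowest located minimum in the gas phase reads 37.1 kcal/mol at B3LYP-D3(BJ)/def2-SVP, 43.2 kcal/mol at M06-2X/6-311+G(d,p), 44.1 kcal/mol at M06-2X/def2-TZVP and 41.5 kcal/mol at ωB97M-V/def2-TZVP.

B: And the reaction energy, from the reactant to the product?

A: The step has a reaction energy that comes to -14.7 kcal/mol between the reactant and the product, each at its lowest located minimum, in electronic energy at B3LYP-D3(BJ)/def2-SVP in the gas phase. Next comes a reaction energy that comes to -13.2 kcal/mol between the reactant and the product, each at its lowest located minimum, in electronic energy at M06-2X/6-311+G(d,p)//B3LYP-D3(BJ)/def2-SVP in the gas phase. Then stands a reaction energy that comes to -11.9 kcal/mol between the reactant and the product, each at its lowest located minimum, in electronic energy at M06-2X/def2-TZVP//B3LYP-D3(BJ)/def2-SVP in the gas phase. The remaining entry is a reaction energy that comes to -13.8 kcal/mol between the reactant and the product, each at its lowest located minimum, in electronic energy at ωB97M-V/def2-TZVP//B3LYP-D3(BJ)/def2-SVP in the gas phase.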